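`CC(C)/[CH:4]=[S+:8]/[O-:9].C1CC([CH:3]=[CH2:2])C1>>CC(C)[C@@H:4]1[S:8][O:9][C@H:3](C2CCC2)[CH2:2]1`

`CC(C)/[CH:4]=[S+:8]/[O-:9].Clc1cccc([CH:3]=[CH2:2])c1>>CC(C)[C@H:4]1[S:8][O:9][C@@H:3](c2cccc(Cl)c2)[CH2:2]1`

Read from left to right, both reactions drawn here are of one class: each is a 1,3-dipolar cycloaddition of a sulfine (a thiocarbonyl oxide) to an alkene.

Both the cyclobutyl member and the 3-chlorophenyl member start from the same sulfine, in which C4 carries one hydrogen and an isopropyl group and is double-bonded to S8. S8 bears a formal positive charge and is singly bonded to O9, which bears a formal negative charge. The partner in each reaction is a monosubstituted alkene: its terminal methylene carbon, C2, is double-bonded to C3, and C3 carries one hydrogen and the varied group. Two bonds form in both reactions. C4-C2 joins the carbon end of the sulfine to the methylene end of the alkene, and O9-C3 joins the oxygen end to the substituted alkene carbon. C4-S8 drops to a single bond, and C2-C3 drops to a single bond. The one group that is changed stands on C3, an atom that receives a new bond. In the cyclobutyl member it is a saturated four-membered carbon ring attached through one ring carbon. In the 3-chlorophenyl member it is a benzene ring with a chlorine atom meta to the point of attachment. Each product is a saturated five-membered ring running through C4, S8, O9, C3 and C2, with no formal charges, and C3 and C4 are drawn as stereocentres.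

The zero of both barriers is the separated molecules; all barriers here are electronic energies in the gas phase; the geometries come from B3LYP-D3(BJ)/def2-SVP for both levels; no lower barrier is named where the two lie within 1.0 kcal/mol.

At B3LYP-D3(BJ)/def2-SVP one finds a barrier of 6.7 kcal/mol for the cyclobutyl member and of 3.5 kcal/mol for the 3-chlorophenyl member: the 3-chlorophenyl member has the lower one, by 3.2 kcal/mol.

The cyclobutyl member's barrier stands at 17.7 kcal/mol and the 3-chlorophenyl member's at 15.3 kcal/mol at ωB97M-V/def2-TZVP; between the two lies a gap of 2.4 kcal/mol, the 3-chlorophenyl member being the lower.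

Going from B3LYP-D3(BJ)/def2-SVP to ωB97M-V/def2-TZVP, the barrier of the cyclobutyl member moves by +11.0 kcal/mol, that of the 3-chlorophenyl member by +11.8 kcal/mol; the 3-chlorophenyl member's barrier less the cyclobutyl member's makes a gap of -3.2 kcal/mol before the change and of -2.4 kcal/mol after, a move of 0.8 kcal/mol.

Across 436 counted pairs of 356 reactions in this class, a barrier's move has a median size of 11.6 kcal/mol, a gap's move one of 0.7 kcal/mol, and eight of ten gaps move by no more than 1.1 kcal/mol; among the 297 pairs with a called gap at B3LYP-D3(BJ)/def2-SVP the order is the same at ωB97M-V/def2-TZVP for 249, the other way round for none and too close to call for 48; the count holds this pair too.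

If a further pair of this class is in question, the gap at B3LYP-D3(BJ)/def2-SVP carries over to ωB97M-V/def2-TZVP as it is, within 1.1 kcal/mol in eight cases of ten; a barrier by itself moves by 11.6 kcal/mol in the median, at least twice as far as a gap (0.7 kcal/mol); these numbers leave aside how near either level comes to the truth.

With 0.8 kcal/mol, the move of this pair's gap lies within the 1.1 kcal/mol that eight of ten keep; the order of the two holds, with the 3-chlorophenyl member the lower at B3LYP-D3(BJ)/def2-SVP as at ωB97M-V/def2-TZVP.

How often such an estimate holds was counted on some computed cases of the class; for further cases it may hold less often.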